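Which bonds have to be made and broken in `N#CC[N:6]=[N+:4]=[N-:8].C[C:7]#[C:2]C=O>>C[c:7]1[n:6](CC#N)[n:4][n:8][c:2]1C=O`, what barrier do two kinds of calculation give for this step, and what is to be allowed for on a next step of its class?

The step drawn here, read from left to right, is a 1,3-dipolar cycloaddition of an azide to an alkyne.

Two bonds have to be made: N6-C7 and N8-C2. Nothing has to be broken outright. Three bonds stay in place and change their drawn order: N6-N4 and N4-N8, both drawn double in the azide, and C7-C2, drawn triple in the alkyne.

The azide is a chain of three nitrogens. N6 is its inner end: it carries a methylene group, and that methylene carries a cyano group. N4 is the middle atom and bears the formal positive charge. N8 is the outer end, bears the formal negative charge and carries no substituent.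

The alkyne is a chain of four carbons. C7 carries a methyl group and C2 carries an aldehyde group, so the two alkyne carbons are different. The reaction as drawn joins the substituted nitrogen N6 to the methyl-bearing C7, and the bare nitrogen N8 to the aldehyde-bearing C2.

At the saddle point the reacting atoms N6, N4, N8, C2 and C7 form a ring of five atoms.

New in the product is a five-membered ring of three nitrogens and two carbons, closed by N6-C7 and N8-C2, with the formal charges of the azide gone. N6 now bears three ring-and-chain neighbours: N4, C7 and the methylene group.

On geometries from B3LYP-D3(BJ)/def2-SVP throughout: electronic energies in the gas phase, with barriers from the separated molecules. 19.3 kcal/mol at B3LYP/def2-SVP, 12.7 kcal/mol at B3LYP-D3(BJ)/def2-SVP: this step's barrier moves by -6.6 kcal/mol between the two. Of its class 131 steps are computed alike: for them that move has a median of -6.6 kcal/mol, and eight of ten lie between -8.0 kcal/mol and -5.2 kcal/mol: this step lies inside that span. A next step of this class computed alike: its barrier at B3LYP/def2-SVP plus the class's median, give or take 1.4 kcal/mol, is what to expect at B3LYP-D3(BJ)/def2-SVP: it held in eight of ten or more of these steps. For this step the sum is 12.7 kcal/mol and the barrier at B3LYP-D3(BJ)/def2-SVP 12.7 kcal/mol: 0.0 kcal/mol apart, within the allowance; without the median added the miss is 6.6 kcal/mol; this step is itself among the 131 steps counted.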